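The ketene `CO[C:2](C)=[C:4]=O` carries a methoxy group and a methyl group on C2. C2 is double-bonded to C4, and C4 holds the ketene oxygen. The aldehyde `COC(=O)OC[CH:6]=[O:7]` has its carbonyl carbon C6 joined to a methylene group, and that methylene carries a methyl carbonate through oxygen.

Which bonds must change? C2-C6 forms and C4-O7 forms. C2-C4 drops to a single bond, and C6-O7 drops to a single bond. The ring of the product `COC(=O)OC[C@H]1OC(=O)[C@]1(C)OC` has four members.

What should happen first between these two molecules? The forecaster reasoned that C4 was the electrophilic site of the ketene. It reasoned that O7 was the best nucleophile at hand. From the structures one would expect C4-O7 to change before C2-C6.

How high should the barrier be? The methoxy group on C2 was expected to give electron density to the ketene and make C4 a weaker electrophile, which should slow the attack of O7. The forecaster judged that the carbonate-bearing methylene would make C6 a somewhat better acceptor and O7 a slightly poorer nucleophile. The forecaster concluded that these effects would partly cancel, and it reasoned that no acid or base stood by to activate either partner. It guessed a figure for the barrier from these effects.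

Where should the transition state lie, and how many stages should the path have? The transition state should be central, with the carbon-oxygen bond ahead and the carbon-carbon distance still long. The forecaster expected one continuous stage through a single transition state. It reasoned that closing the carbon-carbon bond would run strongly downhill once the oxygen bond had formed.

The calculation now takes over. Barriers are counted from the complex of the two partners; unless something else is named they are given in electronic energy, in the gas phase, at B3LYP-D3(BJ)/def2-SVP. Charges are IAO charges and bond orders are Wiberg bond orders in the IAO basis.

The gaps to watch are the one between C2 and C6 and the one between C4 and O7. 24% into the stretch of the path in which the bonds change, the electronic energy at B3LYP-D3(BJ)/def2-SVP in the gas phase stands at 18.6 kcal/mol above the complex of the two partners; C2-C6 is 2.31 Å long (bond order 0.24), C4-O7 is 2.08 Å long (0.24).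

Where on the path does the transition state lie? The transition state comes at 27% of the stretch of the path in which the bonds change. The blind forecast that the transition state would be central does not hold: judged by how far the bond changes have come, the transition state is early.

How high is that saddle point? The calculation finds an 18.7 kcal/mol barrier in electronic energy above the complex of the two partners at B3LYP-D3(BJ)/def2-SVP in the gas phase. The same structure carries a 21.1 kcal/mol barrier in electronic energy above the complex of the two partners at ωB97M-V/def2-TZVP//B3LYP-D3(BJ)/def2-SVP in the gas phase. For the height, the blind forecast of 28.0 kcal/mol for the barrier in electronic energy above the complex of the two partners at B3LYP-D3(BJ)/def2-SVP in the gas phase lies 9.3 kcal/mol over the calculated value.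

Do C4-O7 and C2-C6 change one after the other? C4-O7 reaches half of its change at 40% of the stretch of the path in which the bonds change; C2-C6 reaches half of its change at 41% of that stretch. The blind forecast that C4-O7 would change before C2-C6 along the path stays open: the calculation does not settle it.

Further along the path, the same two gaps are the thing to look at. 51% into the stretch of the path in which the bonds change, the electronic energy at B3LYP-D3(BJ)/def2-SVP in the gas phase stands at 6.1 kcal/mol above the complex of the two partners; C2-C6 is 2.02 Å long (bond order 0.59), C4-O7 is 1.59 Å long (0.72).

How many stages does the path have? The blind forecast that the path would run in one stage holds: the path runs in one stage.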